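The alkene `[CH2:8]=[C:9](C)[N+](=O)[O-]` carries a nitro group and a methyl group on C9, while C8 is a bare methylene end. The oxygen comes from a peroxy acid, `O=C(OO)c1c(F)c(F)c(F)c(F)c1F` in the pentafluorophenyl member and `O=C(OO)c1ccc(Cl)cc1` in the 4-chlorophenyl member. The reaction as drawn is `C[C:9]([N+](=O)[O-])=[CH2:8].Fc1c(F)c(F)c([C:5](=[O:1])[O:4][OH:3])c(F)c1F>>C[C@:9]1([N+](=O)[O-])[CH2:8][O:3]1.Fc1c(F)c(F)c([C:5]([OH:1])=[O:4])c(F)c1F`. In it, C8-O3, C9-O3 and H3-O1 form, and O3-H3 and O3-O4 break. The group that varies sits on C5, which is bonded to O1 and O4 and holds neither a forming nor a breaking bond.

The forecaster reasoned that five fluorines would draw electron density from the carbonyl far more strongly than one chlorine. That withdrawal should make O3 more electrophilic and should weaken O3-O4. The forecaster argued that the more acidic proton would pass more readily to O1. The ring was thought to be remote from the reacting atoms. The forecaster judged the effect to be purely electronic. The forecaster expected the pentafluorophenyl member to have the lower barrier by a clear margin.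

Barriers are counted from the separated molecules; unless something else is named they are given in electronic energy, in the gas phase, at ωB97M-V/def2-TZVP//B3LYP-D3(BJ)/def2-SVP. On the direction of the effect, the blind forecast that the pentafluorophenyl member would have the lower barrier holds: the barrier in electronic energy above the separated molecules at ωB97M-V/def2-TZVP//B3LYP-D3(BJ)/def2-SVP in the gas phase for the pentafluorophenyl member, 26.0 kcal/mol, is lower than that for the 4-chlorophenyl member, 27.7 kcal/mol. The blind forecast of 2.5 kcal/mol for the gap by which the pentafluorophenyl member would lie below the other, both barriers taken in electronic energy above the separated molecules at ωB97M-V/def2-TZVP//B3LYP-D3(BJ)/def2-SVP in the gas phase, came out 0.8 kcal/mol too large, which counts as a hit. In the calculation, the barrier in electronic energy above the separated molecules at ωB97M-V/def2-TZVP//B3LYP-D3(BJ)/def2-SVP in the gas phase of the pentafluorophenyl member lies 1.7 kcal/mol below that of the 4-chlorophenyl member.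

Each transition state can now be read bond by bond. The optimised saddle points carry 1.94 Å for C8-O3 and 2.12 Å for C9-O3 and 1.60 Å for H3-O1 and 1.02 Å for O3-H3 and 1.84 Å for O3-O4 at the transition state of the pentafluorophenyl member, alongside 1.89 Å for C8-O3 and 2.15 Å for C9-O3 and 1.55 Å for H3-O1 and 1.03 Å for O3-H3 and 1.83 Å for O3-O4 at the transition state of the 4-chlorophenyl member. O1 sits on C5 and takes up H3. H3-O1 at the transition state of the pentafluorophenyl member, 1.60 Å, is longer than that bond at the transition state of the 4-chlorophenyl member, 1.55 Å. On the alkene side, C8-O3 at the transition state of the pentafluorophenyl member, 1.94 Å, is longer than that bond at the transition state of the 4-chlorophenyl member, 1.89 Å. Bond orders are Wiberg bond orders in the IAO basis, at B3LYP-D3(BJ)/def2-SVP. For the remaining measures, the two members are about the same in the C9-O3 distance, the O3-H3 distance, the O3-O4 distance, the mean share of their change in bond order that the several forming and breaking bonds have made and the synchronicity, all at the transition state.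

Within each member the bonds can be compared pair by pair. O3-O4 is further along than C9-O3 at the transition state of the pentafluorophenyl member, and C8-O3 is further along than H3-O1 at the transition state of the pentafluorophenyl member. O3-O4 and C8-O3 are about equally far along at the transition state of the 4-chlorophenyl member, and at the transition state of the 4-chlorophenyl member, C8-O3 is further along than H3-O1. Along the path, the transition state is early in both members.

On the product side, the reaction energy in electronic energy between the separate, relaxed molecules of the two sides at ωB97M-V/def2-TZVP//B3LYP-D3(BJ)/def2-SVP in the gas phase for the 4-chlorophenyl member, -50.4 kcal/mol, and that for the pentafluorophenyl member, -51.0 kcal/mol, are about the same. Beside these stands a second pair of barriers: the barrier in electronic energy above the separated molecules at B3LYP-D3(BJ)/def2-SVP in the gas phase for the 4-chlorophenyl member, 16.1 kcal/mol, is higher than that for the pentafluorophenyl member, 14.9 kcal/mol.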